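The bonds to make in `O=[N+]([O-])c1cccc([C:10]([CH:3]=[C:9]=[O:7])=[O:6])c1.C[CH:8]=[O:2]>>C[C@H:8]1[O:6][C:10](c2cccc([N+](=O)[O-])c2)=[CH:3][C:9](=[O:7])[O:2]1` are O6-C8 and C9-O2. As drawn, from left to right, this step is a [4+2] cycloaddition of an alpha-oxoketene with a carbonyl compound to a 1,3-dioxin-4-one.

Note to self, read the left side atom by atom. One partner is the alpha-oxoketene. C10 is a ketone carbon, double-bonded to O6 and joined to C3 and to a benzene ring, and that ring carries a nitro group meta to C10. C3 bears one hydrogen and is double-bonded to C9, and C9 is double-bonded to O7 as well, which gives the cumulated ketene end. The other partner is acetaldehyde: C8 bears a methyl group and one hydrogen and is double-bonded to O2.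

The right side is one molecule, built on a six-membered ring that runs C8, O6, C10, C3, C9, O2 and back to C8. Nothing is lost from either partner, and no pair of bonded atoms comes apart outright; what goes are double bonds. O6-C10 drops to a single bond. C8-O2 drops to a single bond. C3-C9 drops to a single bond. C10-C3 rises to a double bond.

Now the reacting atoms in the product. C8 is an acetal carbon, bonded to O2 and O6 and bearing the methyl group and its hydrogen, and it is drawn as a stereocentre of one configuration. C9, with O7 double-bonded and O2 single-bonded, is the carbon of a cyclic ester group. C10 is an alkene carbon bearing O6 and the nitro-substituted benzene ring.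

One set of geometries, optimised at B3LYP-D3(BJ)/def2-SVP, serves both levels; electronic energies in the gas phase are used throughout; each reaction energy is taken between the separate, relaxed molecules of the two sides. This step's reaction energy reads -28.8 kcal/mol at B3LYP/def2-SVP and -33.7 kcal/mol at B3LYP-D3(BJ)/def2-SVP: a shift of -4.9 kcal/mol. Over 473 counted steps of this class, shifts run from -7.6 kcal/mol to -4.3 kcal/mol in eight cases of ten, with a median of -6.1 kcal/mol; this step is among those counted and lies inside that span. As to a further step of the class, take 6.1 kcal/mol off its reaction energy at B3LYP/def2-SVP to estimate the one at B3LYP-D3(BJ)/def2-SVP, usually to within 1.8 kcal/mol, as far as that span reaches from the median; what the margin covers is the shift's spread among the counted steps, not the error of either level. On this step: -28.8 kcal/mol less 6.1 kcal/mol gives -34.9 kcal/mol, where B3LYP-D3(BJ)/def2-SVP gives -33.7 kcal/mol; the difference, 1.2 kcal/mol, is inside the margin.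

How often such an estimate holds was counted on some computed cases of the class; for further cases it may hold less often.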